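Notes to self on `OC[CH:3](O)[N+:6]#[C-:7]>>OC[CH:3](O)[C:7]#[N:6]`. Reading the drawing: C3 is a carbon with one hydrogen, a hydroxyl group, a hydroxymethyl arm and the isocyano group. That group hangs on C3 through N6, which is drawn with a formal positive charge; the terminal C7 is drawn with a formal negative charge and has N6 as its only neighbour. In the product `[N:6]#[C:7][CH:3](O)CO` the same two atoms are still triply bonded to each other, but now C7 is the atom attached to C3 and N6 is the free end, with no formal charges drawn.

So the bookkeeping is short. C3-N6 breaks. C3-C7 forms. The hydroxyl group and the hydroxymethyl arm are drawn the same on both sides. C3, N6 and C7 are the reacting atoms, and at the transition state they make a ring of three atoms.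

Questions to carry along the path. Where do C7 and N6 stand relative to C3 at the start of the stretch in which the bonds change, and where at its end? Where in that stretch does the transition state lie? Do the two bonds change together or one after the other? How high is the barrier?

Two conventions, so I do not have to look them up again. For the bonding numbers, the bond orders are of Wiberg's kind, in the IAO basis and the charges are IAO charges. For the energies, unless something else is named, an energy here is an electronic energy at B3LYP-D3(BJ)/def2-SVP in the gas phase, and a barrier is counted from the minimum at the reactant end of the path.

Start at the reactant end and look at the two distances from C3, one to N6 and one to C7. In the calculation, at 3% of the stretch of the path in which the bonds change the electronic energy at B3LYP-D3(BJ)/def2-SVP in the gas phase is 14.4 kcal/mol above the minimum at the reactant end of the path, with C3-C7 at 2.36 Å (bond order 0.06), C3-N6 at 1.53 Å (0.85).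

Next thing to locate is the saddle point itself. Computed, the transition state lies at 53% of the stretch of the path in which the bonds change. By the bond changes, judged by how far the bond changes have come, the transition state is central.

Now the height. The top of the path corresponds to a 36.1 kcal/mol barrier in electronic energy above the minimum at the reactant end of the path at B3LYP-D3(BJ)/def2-SVP in the gas phase. A single point on the same geometry gives a 34.6 kcal/mol barrier in electronic energy above the minimum at the reactant end of the path at ωB97M-V/def2-TZVP//B3LYP-D3(BJ)/def2-SVP in the gas phase.

Then go to the product end and look at the same two distances from C3 again, plus the energy that remains there. Here at 99% of the stretch of the path in which the bonds change the electronic energy at B3LYP-D3(BJ)/def2-SVP in the gas phase is 7.4 kcal/mol above the minimum at the reactant end of the path, with C3-C7 at 1.58 Å (bond order 0.91), C3-N6 at 2.43 Å (0.04).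

That leaves the question of sequence, which is the one I care about for picturing how the two-atom unit swings round on C3. As for the sequence, along the path C3-C7 lags behind C3-N6.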